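`CC(=O)/[CH:5]=[N+:4](/C)[O-:6].CO/[CH:9]=[CH:3]/C#N`

An acetyl group sits on C5 of the nitrone `CC(=O)/[CH:5]=[N+:4](/C)[O-:6]`, and C5 is doubly bonded to N4, which also carries a methyl group and O6. N4 bears a formal positive charge and O6 a formal negative charge. In the alkene `CO/[CH:9]=[CH:3]/C#N` a methoxy group sits on C9 and a cyano group on C3, and these two carbons share a double bond. C5, C3 and C9 each hold one hydrogen. In the product the acetyl group on C5 and the cyano group on C3 stand on neighbouring ring atoms, and the methoxy group stays on C9, now next to O6. The reaction as drawn is `CC(=O)/[CH:5]=[N+:4](/C)[O-:6].CO/[CH:9]=[CH:3]/C#N>>CO[C@@H:9]1[O:6][N:4](C)[C@H:5](C(C)=O)[C@H:3]1C#N`.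

As drawn, from left to right, this step is a 1,3-dipolar cycloaddition of a nitrone to an alkene.

Two bonds form, C5-C3 and O6-C9. C5-N4 drops to a single bond, and so does C3-C9. The product holds a five-membered ring of C9, O6, N4, C5 and C3, and N4 and O6 carry no formal charge there. At the transition state the reacting atoms form a ring of five atoms. The calculation has it endo, with the cyano group on the side of the dipole's middle atom, and s-trans, with the oxygen of the carbonyl group on C5 on the side of its bond to C5 away from the double bond C5-N4.

To follow the path, two conventions come in. Unless something else is named, barriers are counted from the complex of the two partners and given in electronic energy, in the gas phase, at B3LYP-D3(BJ)/def2-SVP. In the same way, by bond order is meant the Wiberg bond order in the IAO basis. The atoms to watch are C5 and C3 on one side and O6 and C9 on the other. 2% of the way along the stretch of the path in which the bonds change, the electronic energy at B3LYP-D3(BJ)/def2-SVP in the gas phase lies 5.5 kcal/mol above the complex of the two partners; C5-C3 measures 2.70 Å (bond order 0.05), O6-C9 measures 2.41 Å (0.08).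

Where does the transition state lie on this path? The transition state is reached at 48% of the stretch of the path in which the bonds change. The height of that saddle point comes out as a 16.5 kcal/mol barrier at B3LYP-D3(BJ)/def2-SVP in the gas phase, in electronic energy, above the complex of the two partners, and beside it stands a 17.5 kcal/mol barrier at ωB97M-V/def2-TZVP//B3LYP-D3(BJ)/def2-SVP in the gas phase, in electronic energy, above the complex of the two partners.

How far have the forming bonds come there? Early or late is judged here by the bond orders: on average the two forming bonds have come 41% of their way at the transition state (early under 40%, late over 60%), which makes it central; the place on the way, in per cent of the stretch, is a second measure.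

Which of C5-C3 and O6-C9 has come further at that point? At the transition state, O6-C9 and C5-C3 are about equally far along.

Do C5-C3 and O6-C9 change together along the path, or one after the other? Along the path C5-C3 and O6-C9 change together. C5-C3 has made half of its change by 55% of the stretch of the path in which the bonds change, and O6-C9 has made half of its change by 55% of that stretch. Along the path the bonds change in one stage.

The same two pairs of atoms, C5 with C3 and O6 with C9, come up once more. 99% of the way along the stretch of the path in which the bonds change, the electronic energy at B3LYP-D3(BJ)/def2-SVP in the gas phase lies 9.5 kcal/mol below the complex of the two partners; C5-C3 measures 1.59 Å (bond order 0.91), O6-C9 measures 1.46 Å (0.90). The path goes on beyond the point at 99% of that stretch: the energy there is still 5.5 kcal/mol above the minimum at the product end of the path. The whole step comes to a -15.0 kcal/mol reaction energy at B3LYP-D3(BJ)/def2-SVP in the gas phase, in electronic energy, between the minima at the two ends of the path. This step's reaction energy is better taken from ωB97M-V/def2-TZVP, which on the same geometries gives -24.5 kcal/mol.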